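`N#CC[N:9]=[N+:3]=[N-:5].C/[CH:6]=[CH:2]/CO>>C[C@@H:6]1[N:9](CC#N)[N:3]=[N:5][C@H:2]1CO`

`N#CC[N:9]=[N+:3]=[N-:5].C/[CH:6]=[CH:2]/C>>C[C@H:6]1[N:9](CC#N)[N:3]=[N:5][C@@H:2]1C`

As drawn, from left to right, either reaction is a 1,3-dipolar cycloaddition of an azide to an alkene.

The azide is the same in both reactions: a chain of three nitrogens, N9, N3 and N5, with N9 carrying a methylene that ends in a cyano group. Both alkenes are drawn trans, and C6 carries a methyl group in each. The alkene of the hydroxymethyl member is an allylic alcohol; that of the methyl member is a plain hydrocarbon. In both reactions two bonds form, N9-C6 and N5-C2, joining the two ends of the azide chain to the two alkene carbons. C6-C2 drops to a single bond, and so does N9-N3. No bond breaks as drawn, and no atom leaves. The one group that changes sits on C2: hydroxymethyl in the hydroxymethyl member, methyl in the methyl member. C2 is a reacting atom, so this group is attached directly to an atom that gains a bond. The actual swap, a hydroxyl oxygen in place of a hydrogen, lies one atom further out from C2. Each product is a ring of five atoms, with N9, N3 and N5 in a row and then C2 and C6. N9 keeps the cyanomethyl chain, and C6 and C2 are stereocentres as drawn.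

Electronic energy and the gas phase apply to every barrier here; the geometries come from B3LYP-D3(BJ)/def2-SVP for both levels; both members' barriers are counted from the separated molecules; no lower barrier is named where the two lie within 1.0 kcal/mol. The hydroxymethyl member comes to a barrier of 18.2 kcal/mol at B3LYP/def2-SVP, the methyl member to one of 19.9 kcal/mol; the hydroxymethyl member's is the lower by 1.7 kcal/mol. At B3LYP-D3(BJ)/def2-SVP one finds a barrier of 10.7 kcal/mol for the hydroxymethyl member and of 12.5 kcal/mol for the methyl member; the hydroxymethyl member's is the lower by 1.8 kcal/mol. From B3LYP/def2-SVP to B3LYP-D3(BJ)/def2-SVP the hydroxymethyl member's barrier moves by -7.5 kcal/mol and the methyl member's by -7.4 kcal/mol; the methyl member's barrier less the hydroxymethyl member's makes a gap of +1.7 kcal/mol before the change and of +1.8 kcal/mol after, a move of 0.1 kcal/mol. Taking the counted pairs of the class together, 490 pairs of 505 reactions, a gap moves by 0.6 kcal/mol in the median where a barrier moves by 7.5 kcal/mol (sizes alone), and by 1.3 kcal/mol or less in eight pairs of ten; among the 267 pairs with a called gap at B3LYP/def2-SVP the order is the same at B3LYP-D3(BJ)/def2-SVP for 218, the other way round for 1 and too close to call for 48; this pair is among those counted. Where a further pair of the class comes in, what the gap is at B3LYP/def2-SVP serves as the estimate at B3LYP-D3(BJ)/def2-SVP, and eight of ten stay within 1.3 kcal/mol of that; a barrier by itself moves by 7.5 kcal/mol in the median, at least twice as far as a gap (0.6 kcal/mol); what is counted is what the change of level does to a pair's gap, not the error of either level. This pair's gap moves by 0.1 kcal/mol, within the allowance of 1.3 kcal/mol; the order of the two holds, with the hydroxymethyl member the lower at B3LYP/def2-SVP as at B3LYP-D3(BJ)/def2-SVP.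

How often such an estimate holds was counted on some computed cases of the class; for further cases it may hold less often.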